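`CS[C:6]([O:9][CH2:3][C:2](c1ccc([N+](=O)[O-])cc1)=[CH2:7])=[S:5]`

Take the ring of six reacting atoms, S5, C6, O9, C3, C2 and C7, and keep it in view as you read the step as drawn: `CS[C:6]([O:9][CH2:3][C:2](c1ccc([N+](=O)[O-])cc1)=[CH2:7])=[S:5]>>CS[C:6](=[O:9])[S:5][CH2:7][C:2](c1ccc([N+](=O)[O-])cc1)=[CH2:3]`. As drawn, from left to right, this step is a [3,3] rearrangement of an O-allylic thiono compound to the S-allylic thiolo compound, drawn as one step.

What do you have on the left? One molecule, a dithiocarbonate: O9 bridges C6 and the methylene carbon C3, S5 is the thiocarbonyl sulfur on C6, and C7 is the terminal methylene carbon of the alkene. What do you have on the right? Again one molecule, an isomer of the first and also a dithiocarbonate: S5 bridges C6 and the methylene carbon C7, O9 is the carbonyl oxygen on C6, and C3 is the terminal methylene carbon of the alkene.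

Which bond is new on the product side? S5-C7 forms, a single bond between sulfur and carbon. Which bond is gone? O9-C3 breaks, and with it the link between oxygen and that methylene carbon. Now look at the double bonds of the drawing. C6-O9 rises to a double bond, while S5-C6 drops to a single bond. In the same step, C3-C2 rises to a double bond, and C2-C7 drops to a single bond.

What sits at the reacting atoms? C2 carries a benzene ring with a nitro group para to the point of attachment. C6 carries a methylthio group. C3 and C7 each carry two hydrogens.

A single level serves throughout, B3LYP-D3(BJ)/def2-SVP in the gas phase, for geometries and harmonic frequencies too; in this class one molecule becomes another; the two reaction energies told here are taken between the reactant and the product, each at its lowest located minimum, as the product side's energy less the reactant side's. For this step the calculation gives a reaction energy of -13.8 kcal/mol in electronic energy and of -14.7 kcal/mol with zero-point energy: its correction is -0.9 kcal/mol. Every vibration keeps some energy even at absolute zero, its zero-point energy; the number of molecules stays the same, so no free motion is traded for vibration: the correction comes from vibrations that have grown stiffer or softer. Over all 14,077 computed steps in which one molecule becomes another, whatever their class, none larger than 26 non-hydrogen atoms, 0.0 kcal/mol is the median correction, and from -0.9 kcal/mol to +1.8 kcal/mol lie four in five; for a step whose class is not counted, that gives: the electronic reaction energy as it stands, margin 1.8 kcal/mol. For the 344 steps counted in this class alone the correction has a median of -0.8 kcal/mol and spans -1.0 kcal/mol to -0.7 kcal/mol in four cases of five; the step told here stands inside that range. The class's rule gives a further step's reaction energy with zero-point energy as its electronic reaction energy less 0.8 kcal/mol, give or take 0.2 kcal/mol, as far as that range reaches from the median; neither margin says how accurate a reaction energy is at this level: each measures the spread of the correction. Here the rule by the count of molecules leaves -13.8 kcal/mol as it stands, and the calculation gives -14.7 kcal/mol: a gap of 0.9 kcal/mol, inside that rule's margin of 1.8 kcal/mol. The class's rule on this step: -13.8 kcal/mol less 0.8 kcal/mol gives -14.6 kcal/mol, 0.1 kcal/mol from the computed -14.7 kcal/mol, inside the class's margin of 0.2 kcal/mol; here the class's rule comes nearer.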